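`CC(C)(C)[C@@H:9]([CH:6]=[CH2:5])[O:1][C:7](C(F)(F)F)=[NH:3]`

N3-C5 has to form and O1-C9 has to break. In `[CH2:5]=[CH:6][C@@H:9]([O:1][C:7](=[NH:3])C(F)(F)F)C(C)(C)C`, O1 joins C7 to C9. C7 carries the trifluoromethyl group and a double bond to N3, and C9 carries the tert-butyl group and C6, which is double-bonded to C5. On the way to `CC(C)(C)/[CH:9]=[CH:6]/[CH2:5][NH:3][C:7](=[O:1])C(F)(F)F`, C7-O1 rises to a double bond and N3-C7 drops to a single bond. C9-C6 rises to a double bond and C6-C5 drops to a single bond. In the transition state the reacting atoms form a ring of six atoms, a chair. The step drawn here, read from left to right, is a [3,3]-sigmatropic rearrangement of an allylic imidate to an amide (the Overman type).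

What has to be known before anyone quotes a barrier for this step? Which kind of energy, counted from which point, at which level of theory, in which medium? And how far does the number move when one of these changes?

Start with a stated convention: energies are given in electronic energy at ωB97M-V/def2-TZVP//B3LYP-D3(BJ)/def2-SVP in the gas phase, unless something else is named, and a barrier is counted from the reactant at its lowest located minimum. A sceptic's first number is the bare one, and the rearrangement faces a 34.7 kcal/mol barrier in electronic energy above the reactant at its lowest located minimum at ωB97M-V/def2-TZVP//B3LYP-D3(BJ)/def2-SVP in the gas phase. What becomes of that number once the nuclei vibrate? The step then has a 33.6 kcal/mol barrier in electronic energy with zero-point energy above the reactant at its lowest located minimum at ωB97M-V/def2-TZVP//B3LYP-D3(BJ)/def2-SVP in the gas phase.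

Enthalpy is the next kind to ask about. The enthalpy of activation is the heat content of the transition state minus that of the reactant at constant pressure. Here the calculation finds a 33.2 kcal/mol barrier in enthalpy above the reactant at its lowest located minimum at ωB97M-V/def2-TZVP//B3LYP-D3(BJ)/def2-SVP in the gas phase. Going from electronic energy to enthalpy at B3LYP-D3(BJ)/def2-SVP in the gas phase lowers the barrier, counted from the reactant at its lowest located minimum, by 1.5 kcal/mol.

And free energy, in its harmonic form? The step shows a 34.9 kcal/mol barrier in free energy (harmonic, 1 atm) above the reactant at its lowest located minimum at ωB97M-V/def2-TZVP//B3LYP-D3(BJ)/def2-SVP in the gas phase. Going from electronic energy to free energy (harmonic, 1 atm) at B3LYP-D3(BJ)/def2-SVP in the gas phase moves the barrier, counted from the reactant at its lowest located minimum, by 0.2 kcal/mol, which counts as about the same.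

How are the low modes treated, and what hangs on that? The other treatment gives a 34.3 kcal/mol barrier in free energy (low modes after Grimme, 1 atm) above the reactant at its lowest located minimum at ωB97M-V/def2-TZVP//B3LYP-D3(BJ)/def2-SVP in the gas phase. Going from electronic energy to free energy (low modes after Grimme, 1 atm) at B3LYP-D3(BJ)/def2-SVP in the gas phase moves the barrier, counted from the reactant at its lowest located minimum, by 0.4 kcal/mol, which counts as about the same.

Does the standard state matter? The harmonic route arrives at a 34.9 kcal/mol barrier in free energy (harmonic, 1 M) above the reactant at its lowest located minimum at ωB97M-V/def2-TZVP//B3LYP-D3(BJ)/def2-SVP in the gas phase. The other route arrives at a 34.3 kcal/mol barrier in free energy (low modes after Grimme, 1 M) above the reactant at its lowest located minimum at ωB97M-V/def2-TZVP//B3LYP-D3(BJ)/def2-SVP in the gas phase.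

Now keep the geometries and change the method: what does each level give? The barrier in electronic energy above the reactant at its lowest located minimum in the gas phase, always with the saddle point and the minima on both sides as optimised at B3LYP-D3(BJ)/def2-SVP, comes to 29.3 kcal/mol at B3LYP-D3(BJ)/def2-SVP, 36.9 kcal/mol at M06-2X/6-31G(d), 36.4 kcal/mol at M06-2X/def2-TZVP, 31.9 kcal/mol at PBE0-D3(BJ)/def2-TZVP and 34.7 kcal/mol at ωB97M-V/def2-TZVP.

Each of those numbers can also be held against the level that made the geometries. Going from B3LYP-D3(BJ)/def2-SVP to M06-2X/6-31G(d)//B3LYP-D3(BJ)/def2-SVP, in electronic energy in the gas phase, raises the barrier, counted from the reactant at its lowest located minimum, by 7.6 kcal/mol. With the larger basis set, going from B3LYP-D3(BJ)/def2-SVP to M06-2X/def2-TZVP//B3LYP-D3(BJ)/def2-SVP, in electronic energy in the gas phase, raises the barrier, counted from the reactant at its lowest located minimum, by 7.1 kcal/mol. For the remaining hybrid method, going from B3LYP-D3(BJ)/def2-SVP to PBE0-D3(BJ)/def2-TZVP//B3LYP-D3(BJ)/def2-SVP, in electronic energy in the gas phase, raises the barrier, counted from the reactant at its lowest located minimum, by 2.6 kcal/mol.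

One question is left, the medium around the molecule. Going from the gas phase to a conductor-like polarizable continuum model of toluene at B3LYP-D3(BJ)/def2-SVP, in electronic energy, lowers the barrier, counted from the reactant at its lowest located minimum, by 1.4 kcal/mol, and going from the gas phase to the SMD (solvation model based on density) continuum model of toluene at B3LYP-D3(BJ)/def2-SVP, in electronic energy, lowers the barrier, counted from the reactant at its lowest located minimum, by 1.6 kcal/mol. The second solvent comes through the same pair of models. Going from the gas phase to a conductor-like polarizable continuum model of acetonitrile at B3LYP-D3(BJ)/def2-SVP, in electronic energy, lowers the barrier, counted from the reactant at its lowest located minimum, by 2.7 kcal/mol, and going from the gas phase to the SMD (solvation model based on density) continuum model of acetonitrile at B3LYP-D3(BJ)/def2-SVP, in electronic energy, lowers the barrier, counted from the reactant at its lowest located minimum, by 3.1 kcal/mol.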